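Take nothing on trust; read the drawing. The step as drawn is `COc1cccc([C:1]2([C:5](=[O:7])[N-:6][Br:4])CC2)c1>>COc1cccc([C:1]2([N:6]=[C:5]=[O:7])CC2)c1.[Br-:4]`. The left side holds a cyclopropane ring and a benzene ring with a methoxy group, and the two rings are joined directly. C1 is the ring carbon of the cyclopropane that carries the benzene ring, and it also carries C5. C5 is a carbonyl carbon, double-bonded to O7 and single-bonded to N6. N6 bears the formal negative charge and holds Br4. On the right, C1 carries N6, N6 is double-bonded to C5, C5 is double-bonded to O7, and Br4 stands alone as bromide with the negative charge. One bond forms, C1-N6, and two break, C1-C5 and N6-Br4. C5-N6 rises to a double bond. C5-O7 is drawn double on both sides. The methoxy group and the two methylene ends of the cyclopropane stand outside all of these changes as drawn. As drawn, from left to right, this step is a Hofmann rearrangement of an N-haloamide anion to an isocyanate and a halide ion.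

The terms need fixing now. The setting, unless another is named: electronic energy, B3LYP-D3(BJ)/ma-def2-SVP (with p functions on hydrogen), a conductor-like polarizable continuum model of water, with a barrier measured from the minimum at the reactant end of the path; the geometries were optimised in that medium too. The bond orders are of Wiberg's kind, in the IAO basis.

Three bonds must change, yet where on the path does the highest point lie? The transition state comes at 36% of the stretch of the path in which the bonds change. How high is that point, and does one figure deserve belief alone? The climb comes out as a 13.7 kcal/mol barrier at B3LYP-D3(BJ)/ma-def2-SVP (with p functions on hydrogen) in a conductor-like polarizable continuum model of water, in electronic energy, above the minimum at the reactant end of the path. Beside it stands a 17.9 kcal/mol barrier at ωB97M-V/def2-TZVP//B3LYP-D3(BJ)/ma-def2-SVP (with p functions on hydrogen) in a conductor-like polarizable continuum model of water, in electronic energy, above the minimum at the reactant end of the path.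

Do the two bonds at N6 change together or one after the other? Along the path C1-N6 lags behind N6-Br4. Where does each of these two reach the middle of its change? N6-Br4 has made half of its change by 29% of the stretch of the path in which the bonds change, and C1-N6 has made half of its change by 51% of that stretch. And the bond C1-C5, drawn as breaking? C1-C5 has made half of its change by 44% of that stretch. How far have C1-N6, C1-C5 and N6-Br4 come at the saddle point? At the transition state the three forming and breaking bonds stand, on average, at 42% of their change in bond order; under 40% counts as early and over 60% as late, so it is central; the per cent of the stretch measures something else, the place on the way.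

Now look at Br4: what still ties it to N6 beyond the transition state? 50% into the stretch of the path in which the bonds change, the electronic energy at B3LYP-D3(BJ)/ma-def2-SVP (with p functions on hydrogen) in a conductor-like polarizable continuum model of water stands at 8.4 kcal/mol above the minimum at the reactant end of the path; C1-N6 is 1.88 Å long (bond order 0.48), C1-C5 is 1.81 Å long (0.37), N6-Br4 is 2.74 Å long (0.09). And C1: does C5 still hold on to it once N6 has it? 98% into that stretch the energy stands at -26.9 kcal/mol; C1-N6 is 1.49 Å long (bond order 0.87), C1-C5 is 2.16 Å long (0.05), N6-Br4 is 3.17 Å long (0.01). The point at 98% of that stretch is not the path's end: its energy stands 15.8 kcal/mol above the minimum at the product end of the path. The step as a whole carries a reaction energy of -42.7 kcal/mol at B3LYP-D3(BJ)/ma-def2-SVP (with p functions on hydrogen) in a conductor-like polarizable continuum model of water, in electronic energy, between the minima at the two ends of the path.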